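In `C[O:2][C:7](=[O:3])[C:8](C)=[C:9](O)O>>C[O:2][C:9](O)(O)[C:8](C)=[C:7]=[O:3]`, C9-O2 has to be made and C7-O2 broken: what is the step, and how far and which way is its barrier corrected?

This step is classed by the bonds that change in it: a carbon-oxygen bond forms, a carbon-oxygen bond breaks, a carbon-carbon single bond becomes a double bond and a carbon-carbon double bond becomes a single bond; the other members are steps that start from one molecule, taken from two public data sets and computed anew, that share this pattern. Membership goes by the changing bonds and by which of them share an atom, not by what else the molecule bears; the largest member has 10 non-hydrogen atoms.

The reactant is a methyl ester. O2 carries the methyl group and is bonded to the carbonyl carbon C7, which also bears O3. C7 is joined to C8, which bears a methyl group and stands in a double bond to C9, and C9 carries two hydroxyl groups. The carbon-oxygen bond C9-O2 forms between the ester oxygen and the carbon with the two hydroxyl groups, and C7-O2, the bond of that oxygen to the carbonyl carbon, breaks. C9-C8 drops to a single bond and C7-C8 rises to a double bond. At the saddle point O2, C7, C8 and C9 form a ring of four atoms, and O3 lies outside it. The product is a ketene, with C7 doubly bonded to both C8 and O3. C9 is now a saturated carbon bearing O2 with its methyl group, the two hydroxyl groups and C8.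

Both barriers count from the minimum at the reactant end of the path, at B3LYP-D3(BJ)/def2-SVP in the gas phase, with geometries and harmonic frequencies of that level; in this class one molecule passes through the saddle point. To the electronic barrier is added the change in zero-point energy, the energy that a molecule's vibrations keep even at absolute zero. For this step the calculation gives 64.3 kcal/mol in electronic energy and 61.8 kcal/mol with zero-point energy: its correction is -2.5 kcal/mol. In the 284 steps counted for this class the median correction is -2.5 kcal/mol, four in five from -3.2 kcal/mol to -1.6 kcal/mol; this step's correction lies inside that range. With only the electronic barrier of a further step in hand: take off 2.5 kcal/mol, keep 0.9 kcal/mol as margin; at least four of five counted steps lay inside. On this step the rule predicts 61.8 kcal/mol, the calculation finds 61.8 kcal/mol, 0.0 kcal/mol away, inside the margin.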